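`O=[C:8]1[CH2:2][C@:7](c2ccccc2)(c2ccc(F)cc2)[O:5]1`

Take the drawing first, and look at what sits on each ring atom. You have a four-membered ring made of C8, C2, C7 and O5. C7 carries a phenyl ring and a fluorophenyl ring and is bonded to the ring oxygen O5. C2 is a methylene, and it stands between C7 and the carbonyl carbon C8. Here is the step as drawn: `O=[C:8]1[CH2:2][C@:7](c2ccccc2)(c2ccc(F)cc2)[O:5]1>>O=[C:8]=[CH2:2].Fc1ccc([C:7](c2ccccc2)=[O:5])cc1`. The step drawn here, read from left to right, is a [2+2] cycloreversion of a beta-lactone to a ketene and a carbonyl compound. Which bonds must go? Two bonds break, C2-C7 and O5-C8. C2-C8 rises to a double bond in the ketene, and C7-O5 rises to a double bond in the carbonyl compound.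

What should you expect from these structures alone? The forecaster reasoned that the two breaking bonds would behave very differently. The forecaster expected C2-C7 to stretch well ahead of O5-C8. C7 should turn cation-like with help from the ring oxygen and both aryl rings. C2 should turn carbanion-like with its charge spread onto the carbonyl at C8. Stretching O5-C8 first would leave an acylium-like C8 beside an alkoxide, which the forecaster judged far worse. Two separate unsaturated fragments from one closed ring should lie substantially uphill in electronic energy. The forecaster concluded that the single transition state would sit late. The descent should then show a stretched zwitterion-like stage, so the forecaster pictured a path in two stages. The forecaster thought the aryl rings would lower the barrier while the uphill reaction energy would keep it up.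

Now turn to the calculation, and settle the terms first. The level is B3LYP-D3(BJ)/def2-SVP in the gas phase and the energies are given in electronic energy, unless something else is named; a barrier is counted from the minimum at the reactant end of the path. The bond orders are of Wiberg's kind, in the IAO basis.

Fix your eye on C2-C7 and O5-C8 on the climb. 24% into the stretch of the path in which the bonds change, the electronic energy at B3LYP-D3(BJ)/def2-SVP in the gas phase stands at 32.9 kcal/mol above the minimum at the reactant end of the path; C2-C7 is 2.02 Å long (bond order 0.70), O5-C8 is 1.42 Å long (0.91).

Where does the transition state lie? The transition state comes at 51% of the stretch of the path in which the bonds change. At that saddle point you meet a barrier in electronic energy above the minimum at the reactant end of the path at B3LYP-D3(BJ)/def2-SVP in the gas phase that comes to 41.6 kcal/mol. Beside it stands a barrier in electronic energy above the minimum at the reactant end of the path at ωB97M-V/def2-TZVP//B3LYP-D3(BJ)/def2-SVP in the gas phase that comes to 50.6 kcal/mol. The blind forecast of 36.0 kcal/mol for the barrier in electronic energy above the minimum at the reactant end of the path at B3LYP-D3(BJ)/def2-SVP in the gas phase was 5.6 kcal/mol too low. Turning to position, the blind forecast that the transition state would be late does not hold: judged by how far the bond changes have come, the transition state is central.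

Do the two bonds change together or one after the other? The forecast that C2-C7 would change before O5-C8 along the path holds: along the path O5-C8 lags behind C2-C7. C2-C7 is half changed at 39% of the stretch of the path in which the bonds change, and O5-C8 is half changed at 66% of that stretch.

And the shape of the whole path? The blind forecast that the path would run in two stages does not hold: the path runs in one stage.

Go on down the path and check C2-C7 and O5-C8 once more. 76% into the stretch of the path in which the bonds change, the electronic energy at B3LYP-D3(BJ)/def2-SVP in the gas phase stands at 37.0 kcal/mol above the minimum at the reactant end of the path; C2-C7 is 2.67 Å long (bond order 0.07), O5-C8 is 1.82 Å long (0.34). The point at 76% of that stretch is not the path's end: its energy stands 19.7 kcal/mol above the minimum at the product end of the path. The step carries a reaction energy of 17.3 kcal/mol in electronic energy between the minima at the two ends of the path at B3LYP-D3(BJ)/def2-SVP in the gas phase.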